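Let us put the step on the board and take it slowly: `c1c(OC)cc2cc(/[CH:9]=[CH:5]/C(NC3=C(CCCC3)C(=O)O)=O)c(Cl)nc2c1.[CH:2]1=[CH:8][CH:6]=[CH:4]C1>>C1CCCC(=C1NC(=O)[C@H:5]1[C@@H:4]2[CH:6]=[CH:8][C@@H:2](C2)[C@@H:9]1c1cc2cc(OC)ccc2nc1Cl)C(=O)O`.

The forecaster reasoned that the cyclopentadiene would bring four carbons and the alkene between C9 and C5 would bring two, with both new bonds forming in one step. The forecaster had the structures, the changing bonds, the method and the questions, and no number.

We can read the drawing for ourselves. C5 bears the amide carbonyl, C9 bears the ring system with the chlorine, and C2 and C4 are the ends of the diene, with C8 and C6 between them. C9-C2 and C5-C4 form. C9-C5 drops to a single bond, as do C2-C8 and C6-C4, and C8-C6 becomes a double bond.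

Let us follow the argument on the barrier before we look at any number. The forecaster judged the alkene to be activated by the amide carbonyl on C5 and, to a lesser degree, by the electron-poor ring on C9. It reasoned that an amide should be a weaker acceptor than an ester or a ketone. The forecaster argued that the aryl group at C9 would cost conjugation with the alkene and would hinder the approach. The forecaster concluded that an alkene substituted at both ends would react more slowly than a simple acrylic derivative. The forecaster reasoned that an electronic barrier in the gas phase would carry no entropy cost. It also expected dispersion attraction between the large substrate and the diene to lower the value.

Next, the geometry. The forecaster reasoned that the carbonyl would polarize the alkene and make C9, beta to the amide, the more electrophilic end. That should favour stronger bonding at C9-C2. The forecaster thought the aryl group and its chlorine would hinder C9 and partly offset this. The forecaster expected C9-C2 to be the shorter forming bond and C5-C4 to be the longer one.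

Now we turn to the calculation.

As drawn, the step is a Diels-Alder reaction.

The neural network potential OrbMol v2 supplied the energies and geometries. The potential aims to copy ωB97M-V with def2-TZVPD. A small network trained on related steps at the potential's target DFT level corrected geometries and energies alike.

The zero is the separated molecules, with gas-phase electronic energy.

For the height of the climb, the calculation arrives at a barrier of 11.2 kcal/mol. The blind guess of 14.0 kcal/mol for the barrier ended up 2.8 kcal/mol too high. A single initial conformer lies behind the barrier.

Across the whole step we write down an energy change of -28.6 kcal/mol between the separate, relaxed molecules of the two sides. Beside it on the board go C9-C2 measuring 1.57 Å at the product end and C5-C4 measuring 1.57 Å in the path's last minimum.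

Now to the saddle point. Wiberg bond orders and charges are from GFN2-xTB. The alkene carries a bond order of 1.42 for C9-C5 at the transition state. The diene carries a bond order of 1.45 for C2-C8, a bond order of 1.41 for C8-C6 and a bond order of 1.45 for C6-C4.

Between the two partners, the computed structure has a bond order of 0.32 for C9-C2, with C9-C2 of length 2.19 Å at the transition state. The guess of 2.17 Å for C9-C2 ended up 0.02 Å too short.

At the other pair of carbons we find a bond order of 0.31 for C5-C4, with C5-C4 measuring 2.21 Å in the transition state. The guess of 2.31 Å for C5-C4 lay 0.10 Å too long. The carbonyl group on the alkene lies away from the diene (exo), and the other approach is not told here.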